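Student: How high is the barrier for moving the cyano group from carbon to oxygen in this molecule, and how does the number move when the level of theory changes?

Tutor: Let us begin with what the drawing shows. The reactant is `N#[C:9][C@H:2](O)[C:4](N)=[O:8]`. C2 is a carbon that carries four different things: a hydrogen, a hydroxyl group, the cyano carbon C9 and the amide carbon C4. C4 in turn bears an amino group and the carbonyl oxygen O8. So the cyano group and the carbonyl oxygen are separated by just two atoms, C2 and C4.

Now look at the product, `N#[C:9][O:8]/[C:4](N)=[CH:2]/O`. The cyano carbon is attached to O8 there, and C2 keeps only its hydrogen and its hydroxyl group beside C4. Reading one drawing against the other, C9-O8 forms and C2-C9 breaks. C2-C4 rises to a double bond, and C4-O8 drops to a single bond. The whole change is `N#[C:9][C@H:2](O)[C:4](N)=[O:8]>>N#[C:9][O:8]/[C:4](N)=[CH:2]/O`.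

At the saddle point the reacting atoms C9, C2, C4 and O8 form a ring of four atoms. The geometries of this saddle point and of the minima on both sides of it were optimised at B3LYP-D3(BJ)/def2-SVP, and the other levels are single points on those geometries.

That leaves your questions open. How high is the climb at the level of the geometries? What do the other levels give for it? What does the dispersion term do to it? To speak of energies we need a convention, and it is this: what follows is electronic energy at B3LYP-D3(BJ)/def2-SVP in the gas phase wherever nothing else is named, with each barrier counted from the minimum at the reactant end of the path.

Going through the levels by name, on the geometries optimised at B3LYP-D3(BJ)/def2-SVP, the saddle point's and those of the minima on both sides, the barrier in electronic energy above the minimum at the reactant end of the path in the gas phase comes to 80.7 kcal/mol at B3LYP-D3(BJ)/def2-SVP, 80.2 kcal/mol at B3LYP/def2-SVP, 82.2 kcal/mol at M06-2X/def2-TZVP and 82.1 kcal/mol at ωB97M-V/def2-TZVP.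

The reaction energy is a separate matter. At the level of the geometries the two ends of the path are linked by a reaction energy in electronic energy between the minima at the two ends of the path at B3LYP-D3(BJ)/def2-SVP in the gas phase that comes to 40.1 kcal/mol. Without the dispersion term the calculation has a reaction energy in electronic energy between the minima at the two ends of the path at B3LYP/def2-SVP//B3LYP-D3(BJ)/def2-SVP in the gas phase that comes to 39.6 kcal/mol. Then comes a reaction energy in electronic energy between the minima at the two ends of the path at M06-2X/def2-TZVP//B3LYP-D3(BJ)/def2-SVP in the gas phase that comes to 37.9 kcal/mol. The remaining level yields a reaction energy in electronic energy between the minima at the two ends of the path at ωB97M-V/def2-TZVP//B3LYP-D3(BJ)/def2-SVP in the gas phase that comes to 41.1 kcal/mol.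

Now back to the barrier and its shifts against the level of the geometries, in the same order of levels. As for the dispersion term, at B3LYP-D3(BJ)/def2-SVP, in electronic energy, the D3(BJ) dispersion term moves the barrier, counted from the minimum at the reactant end of the path, by 0.5 kcal/mol, which counts as about the same. Next, in electronic energy in the gas phase, the change from B3LYP-D3(BJ)/def2-SVP to M06-2X/def2-TZVP//B3LYP-D3(BJ)/def2-SVP raises the barrier, counted from the minimum at the reactant end of the path, by 1.4 kcal/mol. Finally, in electronic energy in the gas phase, the change from B3LYP-D3(BJ)/def2-SVP to ωB97M-V/def2-TZVP//B3LYP-D3(BJ)/def2-SVP raises the barrier, counted from the minimum at the reactant end of the path, by 1.4 kcal/mol.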